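`C1C[O:5][CH2:4]CO1`

Bonds to make or break, by label: H4a-H4b, C4-H4a and C4-H4b, all in `C1C[O:5][CH2:4]CO1>>C1C[O+:5]=[C-:4]CO1.[H][H]`. Sorted by what happens to the bonds, this step stands with steps that start from one molecule, from two public data sets, recomputed at one level, in which likewise a hydrogen-hydrogen bond forms, two carbon-hydrogen bonds break and a carbon-oxygen single bond becomes a double bond. The sorting looks at the changing bonds and at which of them share an atom, at nothing beyond in the molecule; the members hold up to 8 non-hydrogen atoms.

The reactant `C1C[O:5][CH2:4]CO1` is a saturated six-membered ring of four methylene carbons and two oxygen atoms, with a two-carbon link on each side between the oxygens. The ring carries no substituents. The reacting carbon C4 is one of the methylene carbons: it bears H4a and H4b, and its ring neighbours are O5 and a further methylene carbon, which is bonded to the second ring oxygen. O5 is an ether oxygen, bonded to C4 on one side and to a methylene carbon on the other. Both departing hydrogens sit on the one carbon, C4. C4-H4a breaks and C4-H4b breaks in the same step, and H4a-H4b forms, which gives dihydrogen, `[H][H]`. At the saddle point C4, H4a and H4b form a three-membered ring, with O5 outside it. In `C1C[O+:5]=[C-:4]CO1`, C4-O5 rises to a double bond; C4 now bears two ring bonds and a formal negative charge, O5 a formal positive charge.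

In this class one molecule passes through the saddle point; its barriers here are measured from the minimum at the reactant end of the path, at B3LYP-D3(BJ)/def2-SVP, gas phase, on that level's own geometries and harmonic frequencies. The zero-point energy is the vibrational energy left at absolute zero; the saddle point's share less the starting point's is added to the electronic barrier. With zero-point energy the barrier of this step reads 81.7 kcal/mol, in electronic energy 88.4 kcal/mol: they differ by the correction, -6.7 kcal/mol. 64 steps counted for the class: a median correction of -6.6 kcal/mol, four in five between -7.0 kcal/mol and -6.3 kcal/mol; this step's correction lies inside that range. An estimate for a further step of the class: its electronic barrier with 6.6 kcal/mol taken off, give or take 0.4 kcal/mol; at least four counted steps in five bear that out. Applied here the rule yields 81.8 kcal/mol, the calculation 81.7 kcal/mol; that leaves 0.1 kcal/mol, which is inside the margin.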